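How far along its path does the saddle point of this step lie, and where does that place it among the steps of its own class? At the reactant end of the path, before any bond has started to change, there is a single neutral molecule, and the step as drawn is `C/C(c1ccccn1)=[C:4]1/[CH2:5][C:6](=O)[O:2]1>>CC(c1ccccn1)=[C:4]=[CH2:5].O=[C:6]=[O:2]`. As drawn, from left to right, this step is a loss of carbon dioxide from a 4-alkylidene beta-lactone to an allene.

The reactant, `C/C(=[C:4]1/[CH2:5][C:6](=O)[O:2]1)c1ccccn1`, contains a four-membered ring. That ring is a lactone, made up of three carbons and one oxygen. Going round it, O2 is bonded to C4, C4 to C5, C5 to C6, and C6 back to O2. C6 is the carbonyl carbon of the lactone: beside its ring bonds to O2 and C5, it bears a doubly bonded oxygen that carries no label. C5 is a methylene carbon, with two hydrogens and its two ring bonds. C4 bears no hydrogen: beside its ring bonds to O2 and C5, it has a double bond out of the ring to an unlabelled carbon. That alkene carbon bears a methyl group and a pyridine ring, attached through the ring carbon next to the pyridine nitrogen.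

Two bonds of the ring break in this step: C5-C6 breaks and O2-C4 breaks. The other two ring bonds stay in place and change their order: C5-C4 rises to a double bond, and C6-O2 rises to a double bond. The ring is cut into two fragments. The fragment with C6 and O2 leaves as `O=[C:6]=[O:2]`, in which C6 is doubly bonded to O2 and to the unlabelled oxygen. The fragment with C4 and C5 stays on the alkene carbon and gives the allene `[CH2:5]=[C:4]=C(C)c1ccccn1`, in which C4 stands between two double bonds, one to C5 and one to the carbon with the methyl group and the pyridine ring. C5 is now a terminal methylene group. The methyl group and the pyridine ring stand on the same carbon in reactant and product, and the double bond from that carbon to C4 is drawn on both sides of the reaction.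

How high is the saddle point, and how far have C5-C6 and O2-C4 come when the path reaches it?

Energies are electronic, at B3LYP-D3(BJ)/def2-SVP in the gas phase, counted from the minimum at the reactant end of the path; how far a bond has come means the share made of its change in Wiberg bond order between the path's two ends. The step has a barrier of 47.2 kcal/mol and a reaction energy of -3.5 kcal/mol. The saddle point in numbers: C5-C6 1.80 Å (bond order 0.54) and O2-C4 2.16 Å (bond order 0.20). 61%: so far, on the mean, the two breaking bonds have come at the saddle point; over 39 steps of the class, computed alike, the median is 61%, and the middle eight tenths run from 60% to 63%: this step lies at that median. Of these steps the half with a reaction energy of -3.5 kcal/mol or under has its saddle points at a median of 62%, the other half at 61%: within a point of each other: in this class the two halves do not part; this step is of the more downhill half. Beside two other classes computed alike, from the most downhill on, each with its median reaction energy and the median of how far the bonds have come at its saddle points: 168 steps of the kind a 1,3-dipolar cycloaddition of a nitrile ylide to an alkene: -61.8 kcal/mol, 23%; 31 steps of the kind a haloboration of an alkyne, boron and the halogen adding to one side over four centres: -13.0 kcal/mol, 41%; this step's own class, 39 steps: -3.5 kcal/mol, 61%. In 0 of every 100 steps of this step's class the bond that stands in C5-C6's place is further along at the saddle point than the one in O2-C4's, in 97 the other way round; in 3 the two are level or no call can be made; in this step O2-C4 is the further along. On a next step of this step's class allow for 2 points to either side of the class's median: eight of ten or more of its steps lie within that. At the more reliable ωB97M-V/def2-TZVP the median reaction energy for the 1,3-dipolar cycloaddition of a nitrile ylide to an alkene would be about -70 kcal/mol in place of -61.8 kcal/mol.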